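`c1ccc(O[C:9]([CH:1]=[C:7]=[O:4])=[O:3])cc1.C[C:5]#[CH:8]>>C[c:5]1[o:3][c:9](Oc2ccccc2)[cH:1][c:7](=[O:4])[cH:8]1`

`c1ccc(O[C:9]([CH:1]=[C:7]=[O:4])=[O:3])cc1.CO[C:5]#[CH:8]>>CO[c:5]1[o:3][c:9](Oc2ccccc2)[cH:1][c:7](=[O:4])[cH:8]1`

The pair shown is made of two reactions of a single class: from left to right as drawn, a [4+2] cycloaddition of an alpha-oxoketene with an alkyne to a 4H-pyran-4-one each time.

The methyl member and the methoxy member start from the same ketene, `[O:4]=[C:7]=[CH:1][C:9](=[O:3])Oc1ccccc1`. In it, C1 is double-bonded to C7, C7 is double-bonded to O4, and C1 is also bonded to the ester carbon C9, which holds the carbonyl oxygen O3 and a phenoxy group. The other partner on the left-hand side is a terminal alkyne with its triple bond between C5 and C8: `[CH:8]#[C:5]C` in the methyl member and `[CH:8]#[C:5]OC` in the methoxy member. The right-hand side of each reaction is a single molecule, a pyranone: `C[c:5]1[cH:8][c:7](=[O:4])[cH:1][c:9](Oc2ccccc2)[o:3]1` for the methyl member and `CO[c:5]1[cH:8][c:7](=[O:4])[cH:1][c:9](Oc2ccccc2)[o:3]1` for the methoxy member. Its ring has six atoms, one of them oxygen. In both members, the right-hand side has two new bonds, O3-C5 and C7-C8. No drawn connection between two atoms is gone. C1-C7 drops to a single bond, O3-C9 drops to a single bond, C5-C8 drops to a double bond, and C9-C1 rises to a double bond. The one group changed is the group on C5: methyl in the methyl member, and methoxy, joined through its oxygen, in the methoxy member. On the left-hand side it stands directly on C5, an alkyne carbon. On the right-hand side it stands on that same atom, now the ring carbon that carries the new O3-C5 bond and lies next to C8 of the new C7-C8 bond.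

Which member has the lower, that is the more negative, reaction energy is said only for differences above 1.0 kcal/mol; the structures of reactants and products were optimised once, in the gas phase, and both media use them; only the medium changes; the reaction energies stay electronic and at B3LYP-D3(BJ)/def2-SVP; for both members the reaction energy is taken between the separate, relaxed molecules of the two sides, right-hand side less left-hand side.

The reaction energies in the gas phase are -50.6 kcal/mol (the methyl member) and -60.6 kcal/mol (the methoxy member), so that the methoxy member lies 10.0 kcal/mol lower.

Taken in a conductor-like polarizable continuum model of acetonitrile, the reaction energy is -51.4 kcal/mol in the methyl member's case and -61.0 kcal/mol in the methoxy member's; the methoxy member's reaction energy is the lower of the two, by 9.6 kcal/mol.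

Run the methoxy member's reaction forwards and the methyl member's backwards, on paper: the energy of that exchange is the methoxy member's reaction energy less the methyl member's.

The shifts from the gas phase to the conductor-like model of acetonitrile are -0.8 kcal/mol (the methyl member) and -0.4 kcal/mol (the methoxy member); that takes the difference from -10.0 kcal/mol to -9.6 kcal/mol: a change of 0.4 kcal/mol.

Within the class (333 counted pairs from 229 reactions), this change of medium shifts a reaction energy by 0.9 kcal/mol and the difference within a pair by 0.4 kcal/mol, median sizes; in eight pairs out of ten the difference changes by at most 1.1 kcal/mol; 217 pairs can be ranked in the gas phase, and in the conductor-like model of acetonitrile the ranking is unchanged in 196, reversed in 1 and lost, as too close, in 20; that count includes this pair.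

For a pair of the class that was not counted, no correction is applied: the difference in the gas phase is taken over in the conductor-like model of acetonitrile, and eight times out of ten that misses by 1.1 kcal/mol or less; of the 217 ranked pairs the ranking survives in 196; single reaction energies are shifted at least twice as much, 0.9 kcal/mol against 0.4 kcal/mol in the median; what is measured is the change of medium, not the error of the continuum model.

Carried over unchanged, this pair's difference would be off by 0.4 kcal/mol, within the 1.1 kcal/mol allowed; the methoxy member stays the lower member, in the gas phase and in the conductor-like model of acetonitrile.

How often such an estimate holds was counted on some computed cases of the class; for further cases it may hold less often.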